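Reading `[CH:8]#[N+:7][S-:5].C/[CH:1]=[N:2]/C>>C[C@@H:1]1[S:5][N:7]=[CH:8][N:2]1C`, two new bonds have to be made: C8-N2 and S5-C1. On the left, C8 carries one hydrogen and is triply bonded to N7. N7 bears the formal positive charge, and S5, joined to N7, bears the formal negative charge. C1 and N2 are the doubly bonded pair of `C/[CH:1]=[N:2]/C`, each with one methyl group. No drawn bond breaks outright. N2-C1 drops to a single bond, and C8-N7 is drawn triple on the left and double on the right. The product `C[C@@H]1SN=CN1C` is a ring of five atoms. As drawn, from left to right, this step is a 1,3-dipolar cycloaddition of a nitrile sulfide to an imine.

How high is the barrier of this step? That question stays open until two others are answered: which kind of energy is meant, and from which starting point is it counted?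

For the opening count, the level is ωB97M-V/def2-TZVP//B3LYP-D3(BJ)/def2-SVP in the gas phase and the energies are given in electronic energy, unless something else is named; a barrier is counted from the separated molecules. On that footing the calculation places the saddle point at a 3.7 kcal/mol barrier in electronic energy above the separated molecules at ωB97M-V/def2-TZVP//B3LYP-D3(BJ)/def2-SVP in the gas phase.

What becomes of this number once zero-point energy enters? The same saddle point then has a 5.3 kcal/mol barrier in electronic energy with zero-point energy above the separated molecules at ωB97M-V/def2-TZVP//B3LYP-D3(BJ)/def2-SVP in the gas phase. The enthalpy of activation is the difference in enthalpy between the transition state and the starting molecules at the chosen temperature. For this step that count comes to a 4.5 kcal/mol barrier in enthalpy above the separated molecules at ωB97M-V/def2-TZVP//B3LYP-D3(BJ)/def2-SVP in the gas phase.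

And free energy? The harmonic treatment yields a 15.5 kcal/mol barrier in free energy (harmonic, 1 atm) above the separated molecules at ωB97M-V/def2-TZVP//B3LYP-D3(BJ)/def2-SVP in the gas phase. A separate handling of the low modes yields a 15.8 kcal/mol barrier in free energy (low modes after Grimme, 1 atm) above the separated molecules at ωB97M-V/def2-TZVP//B3LYP-D3(BJ)/def2-SVP in the gas phase. Does the standard state have to be named as well? Changing it gives a 13.6 kcal/mol barrier in free energy (harmonic, 1 M) above the separated molecules at ωB97M-V/def2-TZVP//B3LYP-D3(BJ)/def2-SVP in the gas phase. With the low modes handled separately, the figure is a 13.9 kcal/mol barrier in free energy (low modes after Grimme, 1 M) above the separated molecules at ωB97M-V/def2-TZVP//B3LYP-D3(BJ)/def2-SVP in the gas phase.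

Every count so far began at the separated molecules. The two partners can also meet in a complex, and that complex offers a second zero. Counted from there, the saddle point has a 9.6 kcal/mol barrier in electronic energy above the complex of the two partners at ωB97M-V/def2-TZVP//B3LYP-D3(BJ)/def2-SVP in the gas phase. In free energy the same zero gives a 12.6 kcal/mol barrier in free energy (harmonic, 1 atm) above the complex of the two partners at ωB97M-V/def2-TZVP//B3LYP-D3(BJ)/def2-SVP in the gas phase.

How far apart do the two zeros lie? Counted from the complex of the two partners the barrier in electronic energy at B3LYP-D3(BJ)/def2-SVP in the gas phase is 7.0 kcal/mol higher than counted from the separated molecules. Keep basis-set superposition in mind: with a double-zeta basis, partners that sit close use each other's basis functions, so the complex and the saddle point both come out a few kcal/mol too low relative to the separated molecules.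

Where does the step lead?

The path has a reaction energy in electronic energy between the minima at the two ends of the path at B3LYP-D3(BJ)/def2-SVP in the gas phase that comes to -37.4 kcal/mol.

The step has a reaction energy in electronic energy between the minima at the two ends of the path at ωB97M-V/def2-TZVP//B3LYP-D3(BJ)/def2-SVP in the gas phase that comes to -43.2 kcal/mol.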